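The ring in which the bonds change is the five-atom ring of `c1ccc([CH:9]=[N+:7]=[N-:2])cc1.C/[CH:5]=[CH:8]/C=O>>C[C@@H:5]1[N:2]=[N:7][C@H:9](c2ccccc2)[C@H:8]1C=O`. The step drawn here, read from left to right, is a 1,3-dipolar cycloaddition of a diazo compound to an alkene. On the left stand two molecules. The diazo compound `[N-:2]=[N+:7]=[CH:9]c1ccccc1` is phenyldiazomethane, with the chain C9, N7, N2, a formal positive charge on the inner nitrogen N7 and a formal negative charge on the terminal nitrogen N2. The phenyl ring is attached at C9. The alkene `C/[CH:5]=[CH:8]/C=O` is crotonaldehyde, an unsaturated aldehyde with a trans double bond between C5 and C8. On the right stands one molecule, the pyrazoline `C[C@@H:5]1[N:2]=[N:7][C@H:9](c2ccccc2)[C@H:8]1C=O`, which carries no formal charges. Two bonds are new on that side: C9-C8 joins the diazo carbon to the alkene carbon bearing the aldehyde group, and N2-C5 joins the terminal nitrogen to the alkene carbon bearing the methyl group. C9-N7 drops to a single bond. C8-C5 drops to a single bond as well. In the product, C5, C8 and C9 are all stereocentres, each drawn with a defined configuration. Throughout this class two molecules become one; a reaction energy here is the product side's energy less the reactant side's, taken between the separate, relaxed molecules of the two sides; a single level serves throughout, B3LYP-D3(BJ)/def2-SVP in the gas phase, for geometries and harmonic frequencies too. This step's reaction energy is -25.2 kcal/mol in electronic energy and -20.7 kcal/mol with zero-point energy: a correction of +4.5 kcal/mol. Every vibration keeps some energy even at absolute zero, its zero-point energy; where two molecules join, part of their translation and rotation turns into new vibrations, which add to the product side's zero-point energy. Taking every class together, over 22,029 computed steps in which two molecules become one, none larger than 28 non-hydrogen atoms, the correction has a median of +4.5 kcal/mol, and four in five lie between +3.4 kcal/mol and +5.6 kcal/mol; where no class is known, add 4.5 kcal/mol to the electronic reaction energy and keep a margin of 1.1 kcal/mol. That count is mostly of cycloadditions, though, and a whole class of any kind can lie outside its margin. In this class by itself 719 steps are counted: a median correction of +4.9 kcal/mol, with four in five from +4.1 kcal/mol to +5.6 kcal/mol; this step's own correction lies inside that range. With the class known, add 4.9 kcal/mol to a further step's electronic reaction energy to get the one with zero-point energy, with a margin of 0.8 kcal/mol, that range's farthest reach from its median; neither margin says how accurate a reaction energy is at this level: each measures the spread of the correction. For this step the coarser estimate, -20.7 kcal/mol, meets the computed value to the tenth. The class's rule on this step: -25.2 kcal/mol plus 4.9 kcal/mol gives -20.3 kcal/mol, 0.4 kcal/mol from the computed -20.7 kcal/mol, inside the class's margin of 0.8 kcal/mol; here the coarser rule comes nearer. On the same geometries the more reliable ωB97M-V/def2-TZVP gives this step an electronic reaction energy of -32.6 kcal/mol.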